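Take `CC(C)O[C:6](=[O:2])[CH:1]=[C:8]=[O:5].C=C[CH:4]=[O:9]>>C=C[C@@H:4]1[O:2][C:6](OC(C)C)=[CH:1][C:8](=[O:5])[O:9]1`: nothing has to break outright, and the two new bonds to make are O2-C4 and C8-O9. The step drawn here, read from left to right, is a [4+2] cycloaddition of an alpha-oxoketene with a carbonyl compound to a 1,3-dioxin-4-one. The ketene `CC(C)O[C:6](=[O:2])[CH:1]=[C:8]=[O:5]` has C8 double-bonded to both C1 and O5, while C1 carries one hydrogen and is joined to the ester carbon C6, which holds the carbonyl oxygen O2 and an isopropoxy group. The aldehyde `C=C[CH:4]=[O:9]` has its carbonyl carbon C4 double-bonded to O9, with a hydrogen and a vinyl group on C4. The new bond O2-C4 ties the ester carbonyl oxygen to the aldehyde carbon, and the new bond C8-O9 ties the ketene carbon to the aldehyde oxygen. C4-O9 drops to a single bond, O2-C6 drops to a single bond, C1-C8 drops to a single bond, and C6-C1 rises to a double bond. The product `C=C[C@H:4]1[O:9][C:8](=[O:5])[CH:1]=[C:6](OC(C)C)[O:2]1` is a six-membered ring in which C4 is a stereocentre bearing two ring oxygens, and C8 is a carbonyl carbon holding O5 and O9. The structures are the gas-phase ones throughout, and a solvent model is laid on them in single-point calculations; barriers are heights above the separated molecules; barriers are told in electronic energy, at B3LYP-D3(BJ)/def2-SVP. This step's barrier is 2.5 kcal/mol in the gas phase and 3.5 kcal/mol in a conductor-like polarizable continuum model of toluene: the change of medium shifts the barrier by +1.0 kcal/mol. Across the 86 steps counted in this class, eight of ten shifts lie from +0.6 kcal/mol to +1.8 kcal/mol, around a median of +1.4 kcal/mol; this step belongs to those counted and lies within that span. With a further step of the class in view, the barrier in the conductor-like model of toluene is estimated as the one in the gas phase plus 1.4 kcal/mol; the margin on that is 0.8 kcal/mol, the farthest that the span runs from its median; such a margin leaves the continuum model's own error aside; more than half of the median shift is margin here (0.8 kcal/mol of 1.4 kcal/mol): the direction carries to a further step, the size much less so. On the present step 2.5 kcal/mol plus 1.4 kcal/mol comes out at 3.9 kcal/mol; in the conductor-like model of toluene the calculation finds 3.5 kcal/mol; the two lie 0.4 kcal/mol apart, inside the margin; with nothing added the gap would be 1.0 kcal/mol.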